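`CC(=O)c1ccc(-c2ccc[c:6]([N:4]=[N+:2]=[N-:1])[n:3]2)cc1`

C6 of the pyridine ring carries the azide, bonded through N4; N2 is the central azide nitrogen, with the formal plus, and N1 is the terminal one, with the formal minus. Next to C6 in the ring sits the pyridine nitrogen, N3, which has no substituent. The ring carbon on the other side of N3 carries an aryl group: a benzene ring linked directly to the pyridine, with an acetyl group para to that link. The three remaining pyridine carbons each carry one hydrogen. The ring nitrogen is therefore flanked by the azide on one side and the acetylphenyl group on the other. That is the reactant, `CC(=O)c1ccc(-c2cccc(N=[N+]=[N-])n2)cc1`, or with labels on the reacting atoms, `CC(=O)c1ccc(-c2ccc[c:6]([N:4]=[N+:2]=[N-:1])[n:3]2)cc1`.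

The whole step: `CC(=O)c1ccc(-c2ccc[c:6]([N:4]=[N+:2]=[N-:1])[n:3]2)cc1>>CC(=O)c1ccc(-c2ccc[c:6]3[n:4][n:2][n:1][n:3]23)cc1`. One molecule goes in and one comes out, and the two are isomers. The terminal azide nitrogen bonds to the ring nitrogen: N3-N1 forms, and as drawn nothing breaks. In the same step C6-N4 gains double-bond character. The formal charges of the azide are absent from the drawn product.

The product is `CC(=O)c1ccc(-c2ccc[c:6]3[n:4][n:2][n:1][n:3]23)cc1`. It has a five-membered ring of four nitrogens and one carbon, fused to a six-membered ring of five carbons and one nitrogen. Going round the new ring, the atoms run C6, N4, N2, N1, N3, and C6 and N3 are the two atoms shared by the rings. N3 now has three ring bonds: to C6, to N1 and to the carbon bearing the aryl group. That aryl group stays on its carbon, which now stands next to the fusion nitrogen. The acetyl group stays on the benzene ring, para to the link, untouched as drawn.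

This reaction's class has a card, which rests on 40 reactions of our own computing; each is, as drawn, an azide-tetrazole ring closure, and has a path that joins its two ends; all of them start from a 2-azidopyridine with a group at position 6. The level is ωB97M-V/def2-TZVP//B3LYP-D3(BJ)/def2-SVP in the gas phase, the energies are electronic, and a barrier counts from the minimum at the reactant end of the path. Eight of ten barriers of the card lie between 19.6 kcal/mol and 22.3 kcal/mol; the median is 20.2 kcal/mol. Tried on its own members, each left out in turn, the median of the others misses the calculated barrier by 0.9 kcal/mol on the mean; 88% of these estimates lie within two kcal/mol. Left out in its turn, this reaction is given 20.2 kcal/mol. Its calculated barrier is 19.9 kcal/mol. Against the card's middle eight tenths this barrier lies inside the span. The estimate is 0.3 kcal/mol too high; this miss is smaller than the card's mean error, 0.9 kcal/mol. At the saddle point, N3-N1: between 1.89 Å and 1.98 Å in eight of ten of the card's reactions, 1.96 Å by the card's estimate, 1.96 Å in the calculation. The saddle point is early, judged by how far the bond changes have come.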